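`Fc1ccc(-c2ccc[n:7]c2)cc1.C[C:8](=[O:5])[O:2][OH:1]`

Question: which bonds change in the step below, in what sequence, where does its transition state lie and how high is its barrier?

N7 is a ring atom of a six-membered ring and bears no substituent, and the ring carbon next but one to N7 carries a para-fluorophenyl group. In the partner, O1 carries H1 and is bonded to O2. O2 is bonded to C8, and C8 bears a methyl group and the double-bonded O5. The step is drawn as `Fc1ccc(-c2ccc[n:7]c2)cc1.C[C:8](=[O:5])[O:2][OH:1]>>Fc1ccc(-c2ccc[n+:7]([O-:1])c2)cc1.C[C:8]([OH:5])=[O:2]`. The step drawn here, read from left to right, is an oxidation of a pyridine at nitrogen to its N-oxide by a peracid. From the drawing, N7-O1 and H1-O5 form, while O1-H1 and O1-O2 break. C8-O5 drops to a single bond, and O2-C8 rises to a double bond.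

From these structures one would expect an attack of the lone pair on N7 at O1. The forecaster reasoned that O1-O2 would stretch during this attack and that these two motions would dominate the transition state. That transition state should lie in the middle of the path. H1 should stay on O1 until N7-O1 is largely made, and H1-O5 should form only past the saddle point. The forecaster pictured two stages through a single transition state: oxygen transfer with peroxide cleavage, then the proton shift to O5. The forecaster argued that the good nucleophile and the weak peroxide bond would keep the barrier down.

Now the path. The setting, unless another is named: electronic energy, B3LYP-D3(BJ)/def2-SVP, the gas phase, with a barrier measured from the complex of the two partners. The bond orders are of Wiberg's kind, in the IAO basis and the charges are IAO charges. The atoms to watch are N7, O1, H1 and O2. Once 25% of the stretch of the path in which the bonds change lies behind, the electronic energy at B3LYP-D3(BJ)/def2-SVP in the gas phase has come to 25.4 kcal/mol above the complex of the two partners; N7-O1 measures 1.97 Å (bond order 0.30), H1-O5 measures 1.65 Å (0.13), O1-H1 measures 1.00 Å (0.72), O1-O2 measures 1.72 Å (0.64).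

Where does the transition state lie? The transition state comes at 44% of the stretch of the path in which the bonds change. The blind forecast that the transition state would be central does not hold: the four forming and breaking bonds have made 29% of their change in bond order at the transition state, on average: by that measure (under 40% early, over 60% late) it is early; where it lies on the way, in per cent of the stretch, is another measure.

How high is the barrier? The calculation gives a barrier of 32.1 kcal/mol above the complex of the two partners, in electronic energy at ωB97M-V/def2-TZVP//B3LYP-D3(BJ)/def2-SVP in the gas phase. The path's own profile has a barrier of 27.4 kcal/mol above the complex of the two partners, in electronic energy at B3LYP-D3(BJ)/def2-SVP in the gas phase. The blind forecast of 16.0 kcal/mol for the barrier in electronic energy above the complex of the two partners at B3LYP-D3(BJ)/def2-SVP in the gas phase came out 11.4 kcal/mol too low.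

Do the bonds change in one sweep or in separate phases? The blind forecast that the path would run in two stages does not hold: along the path the bonds change in one stage. And the sequence of N7-O1 and H1-O5? The forecast that N7-O1 would change before H1-O5 along the path holds: along the path H1-O5 lags behind N7-O1. For O1-O2, along the path O1-O2 changes before H1-O5, and along the path O1-H1 lags behind O1-O2.

The bonds to look at next are O1-H1 and H1-O5. Once 99% of the stretch of the path in which the bonds change lies behind, the electronic energy at B3LYP-D3(BJ)/def2-SVP in the gas phase has come to 4.8 kcal/mol below the complex of the two partners; N7-O1 measures 1.37 Å (bond order 1.14), H1-O5 measures 1.06 Å (0.64), O1-H1 measures 1.49 Å (0.22), O1-O2 measures 2.31 Å (0.02). At 99% of that stretch the path is not yet at its end: the energy there lies 22.6 kcal/mol above the minimum at the product end of the path. The step has a -27.4 kcal/mol reaction energy between the minima at the two ends of the path, in electronic energy at B3LYP-D3(BJ)/def2-SVP in the gas phase.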